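`CC/[N:8]=[C:5](\C)[O:6][C:7](=O)C#N>>CC[N:8]([C:5](C)=[O:6])[C:7](=O)C#N`

`CCC[C:7](=O)[O:6]/[C:5](C)=[N:8]/CC>>CCC[C:7](=O)[N:8](CC)[C:5](C)=[O:6]`

As drawn, from left to right, either reaction is a Mumm rearrangement.

The one difference between the two structures is the group on C7: a cyano group in the cyano member, a propyl group in the propyl member. The rest of the two reactants is the same. C5 carries a methyl group, a double bond to N8 and a single bond to O6, and N8 carries an ethyl group. O6 links C5 to C7, and C7 is a carbonyl carbon, so each reactant has an acyl group on O6. In both members, N8-C7 forms and O6-C7 breaks. C5-O6 rises to a double bond and C5-N8 drops to a single bond. The changed group is attached directly to C7, an atom that gains one bond and loses another in this step. Each product is an imide, with N8 bonded to three carbons: the first of the ethyl group, C5, and C7. C5 and O6 now make up the carbonyl of an acetyl group. C7 keeps its carbonyl oxygen and its group, so the cyano member gives a cyano-bearing acyl group on N8 and the propyl member gives a butanoyl group on N8.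

The zero of both barriers is the reactant at its lowest located minimum; one set of geometries, from B3LYP-D3(BJ)/def2-SVP, serves both kinds of energy, and the harmonic frequencies come from there too; all barriers here come from one level, B3LYP-D3(BJ)/def2-SVP, in the gas phase; at 1.0 kcal/mol or less a gap counts as too close to call; for the free energies every molecule counts as an ideal gas at 1 atm and 298.15 K.

The cyano member comes to a barrier of 16.0 kcal/mol in electronic energy, the propyl member to one of 18.1 kcal/mol: the two lie 2.1 kcal/mol apart, and the cyano member has the lower barrier.

For the cyano member the barrier in free energy is 16.5 kcal/mol, for the propyl member it is 17.5 kcal/mol; with 1.0 kcal/mol between the two, the barriers are too close to call.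

Going from electronic energy to free energy, the barrier of the cyano member moves by +0.5 kcal/mol, that of the propyl member by -0.6 kcal/mol; the propyl member's barrier less the cyano member's makes a gap of +2.1 kcal/mol before the change and of +1.0 kcal/mol after, a move of 1.1 kcal/mol.

Over 141 counted pairs, made of 117 reactions of this class, a single barrier moves by a median of 0.3 kcal/mol, the gap of a pair by a median of 0.3 kcal/mol, signs left aside; eight of ten gaps stay within 0.6 kcal/mol; where the gap is called in electronic energy, in 74 pairs, the order holds in free energy in 69, turns in none and is too close to call in 5; the count takes in this pair too.

When a further pair of the class is taken up, carry the gap over from electronic energy to free energy unchanged and allow 0.6 kcal/mol, which covers eight cases of ten; a barrier by itself moves by 0.3 kcal/mol in the median, no further than a gap (0.3 kcal/mol); how true the harmonic treatment is lies outside these numbers.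

For this pair the gap's move is 1.1 kcal/mol: beyond the 0.6 kcal/mol that covers eight cases of ten; the pair's order, called in electronic energy, comes too close to call in free energy.

How often such an estimate holds was counted on some computed cases of the class; for further cases it may hold less often.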